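The reaction `CO[c:8]1o[cH:3][cH:4][cH:1]1.c1cc(C[CH:2]=[O:5])co1>>CO[C@@:8]12O[C@@H:3]([CH:4]=[CH:1]1)[O:5][C@@H:2]2Cc1ccoc1` joins a furan ring to an aldehyde. The methoxy group of `CO[c:8]1[cH:1][cH:4][cH:3]o1` sits on C8, which is a reacting atom. C8 and C3 both flank the ring oxygen, and C1 and C4 link them on the other side of the ring. The aldehyde contributes its carbonyl, C2 and O5, and the new bonds are C8-C2 and C3-O5. In the 3-furyl member the aldehyde is `[O:5]=[CH:2]Cc1ccoc1`, with the 3-furyl group on the methylene next to C2. The dimethylcarbamoyl member keeps the furan and takes `CN(C)C(=O)CC=O`, with the dimethylcarbamoyl group on that methylene. This group is the one change, and it gains or loses no bond in the step.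

The forecaster reasoned that the dimethylcarbamoyl group would withdraw electron density through the methylene more strongly than the 3-furyl ring. C2 would then be the better electrophile, and the barrier should be the lower one for the dimethylcarbamoyl member. The forecaster judged that a saturated carbon would carry only an inductive effect, and that this would limit the margin between the two members.

Energies are given in electronic energy at ωB97M-V/def2-TZVP//B3LYP-D3(BJ)/def2-SVP in the gas phase and a barrier is counted from the separated molecules, unless something else is named. On the direction of the change, the blind forecast that the dimethylcarbamoyl member would have the lower barrier holds: the barrier in electronic energy above the separated molecules at ωB97M-V/def2-TZVP//B3LYP-D3(BJ)/def2-SVP in the gas phase for the dimethylcarbamoyl member, 23.0 kcal/mol, is lower than that for the 3-furyl member, 24.9 kcal/mol. The blind forecast of 1.5 kcal/mol for the gap by which the dimethylcarbamoyl member would lie below the other, both barriers taken in electronic energy above the separated molecules at ωB97M-V/def2-TZVP//B3LYP-D3(BJ)/def2-SVP in the gas phase, came out 0.4 kcal/mol too small, which counts as a hit. In the calculation, the barrier in electronic energy above the separated molecules at ωB97M-V/def2-TZVP//B3LYP-D3(BJ)/def2-SVP in the gas phase of the dimethylcarbamoyl member lies 1.9 kcal/mol below that of the 3-furyl member.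

For the transition states of the two members, the bond orders are of Wiberg's kind, in the IAO basis and the charges are IAO charges, at B3LYP-D3(BJ)/def2-SVP. The changed group stands on the methylene beside C2. The next bond to ask about is C8-C2, the one that forms at this carbon. C8-C2 at the transition state of the 3-furyl member, 1.88 Å, is shorter than that bond at the transition state of the dimethylcarbamoyl member, 1.93 Å. The other new bond runs from O5 to C3 on the ring. C3-O5 at the transition state of the 3-furyl member, 2.06 Å, is longer than that bond at the transition state of the dimethylcarbamoyl member, 1.94 Å. Within the 3-furyl member alone, at the transition state of the 3-furyl member, C3-O5 is less advanced than C8-C2. As for the place of the saddle point on the path, the transition state is central in both members.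

Next come the two atoms of the carbonyl. On the carbon, the charge on C2 at the transition state of the 3-furyl member, 0.14 e, is more positive than that at the transition state of the dimethylcarbamoyl member, 0.11 e. On the oxygen, the charge on O5 at the transition state of the dimethylcarbamoyl member, -0.47 e, is more positive than that at the transition state of the 3-furyl member, -0.50 e. At the two furan carbons that take up the new bonds, the two members are about the same in the charge on C8 and the charge on C3, all at the transition state. For the step as a whole, the reaction energy in electronic energy between the separate, relaxed molecules of the two sides at ωB97M-V/def2-TZVP//B3LYP-D3(BJ)/def2-SVP in the gas phase for the 3-furyl member, -2.3 kcal/mol, is higher than that for the dimethylcarbamoyl member, -3.4 kcal/mol.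

Which distance at the transition state goes along with the barrier in this pair?

In this pair the lower barrier in electronic energy above the separated molecules at ωB97M-V/def2-TZVP//B3LYP-D3(BJ)/def2-SVP in the gas phase goes with the shorter C3-O5 distance at the transition state.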